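`CC[C:2]#[N+:9][CH2-:7].CNC(=O)[CH:4]=[CH2:3]>>CC[C:2]1=[N:9][CH2:7][CH2:3][C@H:4]1C(=O)NC`

`CC[C:2]#[N+:9][CH2-:7].FC(F)(F)[CH:4]=[CH2:3]>>CC[C:2]1=[N:9][CH2:7][CH2:3][C@@H:4]1C(F)(F)F`

One class holds both reactions shown: taken from left to right as drawn, either one is a 1,3-dipolar cycloaddition of a nitrile ylide to an alkene.

One group separates the two reactions: on C4 the methylcarbamoyl member carries a methylcarbamoyl group, the trifluoromethyl member a trifluoromethyl group. In the methylcarbamoyl group, C4 is bonded to a carbonyl carbon that also bears the nitrogen of a methylamino unit; in the trifluoromethyl group, C4 is bonded to a carbon bearing three fluorines. The left-hand side of each member holds two molecules. One, the same in both members, is the nitrile ylide: an ethyl group on C2, a triple bond between C2 and N9, and a methylene end, C7, on N9, with a positive formal charge on N9 and a negative one on C7. The other is a terminal alkene, its double bond joining the methylene carbon C3 to C4. The right-hand side of each member is one molecule with a five-membered ring. The ring consists of C2, N9, C7, C3 and C4. C2-C4 forms and C7-C3 forms. C4-C3 drops to a single bond, the triple bond at C2 is a double bond on the right-hand side, and the formal charges are gone. The changed group stands on C4 on both sides: directly on an atom whose bonds change, and on the right-hand side on a ring atom bonded to C2 and C3.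

A difference of 1.0 kcal/mol or less is too close to call; above that, the lower reaction energy is the more negative or less positive one; the four reaction energies are electronic energies, computed at B3LYP-D3(BJ)/def2-SVP; the same structures, those optimised in the gas phase, are used in both media; either member's reaction energy is a difference between the separate, relaxed molecules of the two sides: right-hand side less left-hand side. The methylcarbamoyl member's reaction energy in the gas phase amounts to -71.9 kcal/mol, the trifluoromethyl member's to -75.8 kcal/mol: a difference of 3.9 kcal/mol, and the trifluoromethyl member lies lower. The reaction energies in a conductor-like polarizable continuum model of toluene are -71.0 kcal/mol (the methylcarbamoyl member) and -75.4 kcal/mol (the trifluoromethyl member); the trifluoromethyl member's reaction energy is the lower of the two, by 4.4 kcal/mol. The difference, the trifluoromethyl member's reaction energy less the methylcarbamoyl member's, is itself a reaction energy: that of a formal exchange, the trifluoromethyl member's reaction run forwards and the methylcarbamoyl member's run backwards. From the gas phase to the conductor-like model of toluene, +0.9 kcal/mol is the shift of the methylcarbamoyl member's reaction energy and +0.4 kcal/mol that of the trifluoromethyl member's: the difference goes from -3.9 kcal/mol to -4.4 kcal/mol, a change of 0.5 kcal/mol. In this class, where 328 pairs of 315 reactions are counted, 0.2 kcal/mol is the median size of a difference's change, 0.3 kcal/mol that of a reaction energy's shift; in eight pairs out of ten the change is 0.3 kcal/mol or less; ranking is possible in the gas phase for 225 pairs: in the conductor-like model of toluene the ranking comes out the same in 220, opposite in none, too close to call in 5; the pairs counted for the class include this pair. On a further pair from this class, estimate the difference in the conductor-like model of toluene by the one in the gas phase; eight times out of ten the two lie within 0.3 kcal/mol; the lower member stays the lower in 220 of 225 pairs that can be ranked; single reaction energies are shifted more, but less than twice as much: 0.3 kcal/mol against 0.2 kcal/mol in the median; the accuracy of the continuum model is not what these counts test. This pair's own difference changes by 0.5 kcal/mol between the two settings, outside the rule's 0.3 kcal/mol; in the gas phase as in the conductor-like model of toluene, the lower reaction energy belongs to the trifluoromethyl member.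

How often such an estimate holds was counted on some computed cases of the class; for further cases it may hold less often.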